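`[H]/N=C(N)/[C:2](C)=[C:4](\[NH2:6])[CH2:5]C`

The reactant is an open-chain tetrasubstituted alkene, and both of its alkene carbons, C2 and C4, are reacting atoms. C2 carries a methyl group and an amidine group, attached through the amidine carbon, which bears an imine nitrogen with its hydrogen and an amino nitrogen. C4 carries the amino group with nitrogen N6 and an ethyl group, attached through its methylene carbon C5. Neither alkene carbon bears a hydrogen, while N6 and C5 bear two each. The step as drawn is `[H]/N=C(N)/[C:2](C)=[C:4](\[NH2:6])[CH2:5]C>>[H]/N=C(\N)[C:2](C)([C-:4]=[NH2+:6])[CH2:5]C`. Its class: steps of two public data sets, computed anew, in which bonds between the same elements form, break and change their order in the same pattern.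

Two sigma bonds are exchanged in this step. The C5-C4 bond breaks and a new C5-C2 bond forms, so the ethyl group, intact, passes from C4 to its neighbour C2. The C4-C2 bond drops to a single bond. The C4-N6 bond rises to a double bond. At the saddle point C2, C4 and C5 form a three-membered ring, and the C4-N6 bond lies outside that ring. The methyl group and the amidine group stay on C2 as drawn, and every hydrogen stays on its atom.

In the product C2 is a quaternary carbon, its new substituent being the ethyl group. C4 is now bonded to C2 and N6 alone and bears a formal negative charge. N6 bears a formal positive charge and keeps its two hydrogens. The two formal charges cancel, and the product is neutral overall, as the reactant is.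

Both barriers are electronic energies in the gas phase, counted from the minimum at the reactant end of the path, on geometries from B3LYP-D3(BJ)/def2-SVP. The barrier of this step: 85.1 kcal/mol at B3LYP/def2-SVP; 84.6 kcal/mol at B3LYP-D3(BJ)/def2-SVP; the move, -0.5 kcal/mol. Of its class 116 steps are computed alike: for them that move has a median of -0.1 kcal/mol, and eight of ten lie between -0.6 kcal/mol and +0.3 kcal/mol: this step lies inside that span. The class's median move, -0.1 kcal/mol, is small: what counts on a next step of this class computed alike is the allowance: the barrier at B3LYP/def2-SVP with the median added came within 0.5 kcal/mol of the barrier at B3LYP-D3(BJ)/def2-SVP in eight of ten or more of these steps. For this step too the sum came within the allowance: 85.0 kcal/mol, 0.4 kcal/mol from its barrier at B3LYP-D3(BJ)/def2-SVP; without the median added the miss is 0.5 kcal/mol; this step is itself among the 116 steps counted.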